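Let us begin with what you can read off the drawing. One partner is `c1ccc([C:8]2=[CH:2][CH:6]=[CH:1]C2)cc1`, a five-membered ring with a phenyl group on C8 and a methylene carbon between C8 and C1. C8 and C1 are the two ends of the diene: C8 carries the phenyl group, and C1 carries one hydrogen. The other partner is `FC(F)[CH:7]=[O:3]`, where C7 carries the difluoromethyl group and one hydrogen, and O3 is double-bonded to C7.

What can happen between them? Two bonds form, and there are two ways to pair the ends. In the meta sense, C1-C7 forms and C8-O3 forms: `c1ccc([C:8]2=[CH:2][CH:6]=[CH:1]C2)cc1.FC(F)[CH:7]=[O:3]>>FC(F)[C@H:7]1[C@@H:1]2C[C@@:8](c3ccccc3)([CH:2]=[CH:6]2)[O:3]1`. In the ortho sense, C8-C7 forms and C1-O3 forms: `c1ccc([C:8]2=[CH:2][CH:6]=[CH:1]C2)cc1.FC(F)[CH:7]=[O:3]>>FC(F)[C@@H:7]1[C@@:8]2(c3ccccc3)C[C@H:1]([CH:6]=[CH:2]2)[O:3]1`. In both senses C7-O3 drops to a single bond, C2-C8 and C1-C6 drop to single bonds, and C6-C2 rises to a double bond. At each transition state the reacting atoms form a ring of six atoms. Each sense comes in an endo and an exo form. That gives you four paths: endo meta, exo meta, endo ortho and exo ortho.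

What would one expect from the structures alone, with no number in hand? The forecaster reasoned that the phenyl group on C8 would donate into the diene and place nucleophilic character on C1. The forecaster thought that the two fluorines would make C7 the electrophilic end of the carbonyl group. It argued that C1-C7 would be the best-matched bond, with O3 closing onto C8. The forecaster expected that both meta paths would have lower barriers than both ortho paths. The forecaster reasoned that the exo arrangement would leave the difluoromethyl group slightly more room. The forecaster expected that exo would edge out endo in both pairs.

Energies are given in electronic energy at ωB97M-V/def2-TZVP//B3LYP-D3(BJ)/def2-SVP in the gas phase and a barrier is counted from the separated molecules, unless something else is named. On the four barriers, the blind forecast that the barriers would rise in the order the exo meta path, the endo meta path, the exo ortho path and the endo ortho path does not hold: in rising order of the barrier in electronic energy above the separated molecules at ωB97M-V/def2-TZVP//B3LYP-D3(BJ)/def2-SVP in the gas phase: the endo meta path, 10.9 kcal/mol; the exo meta path, 12.7 kcal/mol; the endo ortho path, 14.2 kcal/mol; the exo ortho path, 17.0 kcal/mol.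

Now set the two meta paths side by side: the endo meta path is favoured over the exo meta path, of the paths computed, and the barrier in electronic energy above the separated molecules at ωB97M-V/def2-TZVP//B3LYP-D3(BJ)/def2-SVP in the gas phase of the exo meta path lies 1.8 kcal/mol above that of the endo meta path. Across the fork between the two endo paths, the barrier in electronic energy above the separated molecules at ωB97M-V/def2-TZVP//B3LYP-D3(BJ)/def2-SVP in the gas phase of the endo ortho path lies 3.3 kcal/mol above that of the endo meta path. How wide is the whole spread? The four paths span a range of 6.1 kcal/mol between the lowest and the highest value of the barrier in electronic energy above the separated molecules at ωB97M-V/def2-TZVP//B3LYP-D3(BJ)/def2-SVP in the gas phase in the series.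

What can you see at the saddle points themselves? A word on the yardstick for the new bonds: by bond order is meant the Wiberg bond order in the IAO basis, at B3LYP-D3(BJ)/def2-SVP. Start with the endo meta path: C1-C7 stands at 56% of its change in bond order at the transition state of the endo meta path, and C8-O3 stands at 27% of its change in bond order. At the transition state of the endo meta path, C1-C7 is further along than C8-O3. On average the two forming bonds stand at 41% of their change in bond order at the transition state of the endo meta path.

Turn to the exo meta path: C1-C7 stands at 55% of its change in bond order at the transition state of the exo meta path, and C8-O3 stands at 27% of its change in bond order. C1-C7 is further along than C8-O3 at the transition state of the exo meta path. On average the two forming bonds stand at 41% of their change in bond order at the transition state of the exo meta path.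

Now the endo ortho path: C8-C7 stands at 51% of its change in bond order at the transition state of the endo ortho path, and C1-O3 stands at 43% of its change in bond order. On average the two forming bonds stand at 47% of their change in bond order. The exo ortho path comes next: C8-C7 stands at 51% of its change in bond order at the transition state of the exo ortho path, and C1-O3 stands at 41% of its change in bond order. On average the two forming bonds stand at 46% of their change in bond order.

How evenly do the two forming bonds move on each path? In rising order of the synchronicity at the transition state: the endo meta path, 0.64, and the exo meta path, 0.65, about the same; the exo ortho path, 0.89, and the endo ortho path, 0.91, about the same. And where along the path does each saddle point stand? The transition state is central in all four paths.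

Now the products, and the energy of each one against the starting molecules. In rising order of the reaction energy in electronic energy between the separate, relaxed molecules of the two sides at ωB97M-V/def2-TZVP//B3LYP-D3(BJ)/def2-SVP in the gas phase: the endo meta path, -18.4 kcal/mol, and the exo meta path, -17.9 kcal/mol, about the same; the endo ortho path, -15.3 kcal/mol, and the exo ortho path, -15.1 kcal/mol, about the same.

Does the reaction energy go along with the barrier here?

Among the four paths, in every pair that differs in both, the lower barrier in electronic energy above the separated molecules at ωB97M-V/def2-TZVP//B3LYP-D3(BJ)/def2-SVP in the gas phase goes with the lower reaction energy between the separate, relaxed molecules of the two sides; in two further pairs the barrier differs though the reaction energy does not.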